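The groups around the reacting atoms can be read off the drawing: `c12c(cccc1)O[C@@H](CO2)CN[C@H:5]1[C@@H:2]([C@@H](Oc2ccccc2)CC1)[O:4][C:3](C)=[O:6]>>C[C:3]([OH:6])=[O:4].O1c2c(O[C@H](CN[C:5]3CC[C@@H]([CH:2]=3)Oc3ccccc3)C1)cccc2`. The reactant carries a five-membered carbon ring. On this ring C2 bears the acetate oxygen O4, and the ring carbon next to C2 on its other side bears a phenoxy group. C5 is bonded to C2 and bears H5 and a secondary amine nitrogen.

The reaction is a loss of acetic acid from an acetate.

Which bonds have to change? O6-H5 forms. O4-C2 breaks, and C5-H5 breaks. In the drawn products C3-O6 becomes single, C3-O4 becomes double and C2-C5 becomes a double bond.

What should these groups do? The forecaster pictured O6 reaching across to take H5 from C5 as O4-C2 broke. The ring should need only a small twist, and that twist should be cheap. The forecaster expected the carbon-oxygen bond at C2 to stretch well ahead of the proton transfer. C2 should take on cationic character, and its secondary position should help. The phenoxy group should slightly disfavour this. The forecaster reasoned that the lone pair of the amino nitrogen would stabilise the developing double bond. That help should be moderate and should lower the barrier a little. Losing any weak internal contact from the amine should cost something. The proton was thought to be shared between C5 and O6.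

What does the calculation say? Behind the energies and coordinates stands a neural network potential named OrbMol v2. The potential aims to copy ωB97M-V with def2-TZVPD. Every electronic energy includes a correction from a small network taught on related steps at the potential's target DFT level. Counting starts at the minimum at the start of the path, with gas-phase electronic energy.

How long are the reacting bonds at the saddle point? The optimised structure has 1.41 Å for O6-H5 and 2.03 Å for O4-C2 and 1.26 Å for C5-H5 at the transition state. Beside these stand O4-C2 at 1.44 Å at the start of the path and C5-H5 at 1.09 Å at the path's start. The acid carries O6-H5 of length 0.98 Å at the path's end. The blind guess of 1.28 Å for O6-H5 at the transition state proved 0.13 Å too short. The guess of 2.15 Å for O4-C2 turned out 0.12 Å too long.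

And the bond orders? GFN2-xTB supplied the bond orders, of Wiberg's kind. Around H5 and C2 the structure shows an O6-H5 bond order of 0.28 in the transition structure, an O4-C2 bond order of 0.30 and a C5-H5 bond order of 0.50. In the acetate unit it has a C3-O6 bond order of 1.43 and a C3-O4 bond order of 1.47. The ring bond comes with a C2-C5 bond order of 1.31.

How high is the climb? The calculation arrives at a barrier that comes to 51.8 kcal/mol. The blind guess of 42.0 kcal/mol for the barrier turned out 9.8 kcal/mol too low. The path was traced from a single starting conformer.

Where does the step finish? Its balance is a -0.8 kcal/mol reaction energy from the first minimum to the last, the products staying together as one complex. Electronic energies hold no zero-point energy, and a hydrogen moves in this step.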